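`CO[CH:3]=[C:7]=O.CO[C:5](OC)=[CH2:9]`

Reacting atoms as drawn: C3 carries one methoxy group and one hydrogen, C5 carries two methoxy groups, and the reaction reads `CO[CH:3]=[C:7]=O.CO[C:5](OC)=[CH2:9]>>CO[C@H:3]1[C:7](=O)[CH2:9][C:5]1(OC)OC`. The step drawn here, read from left to right, is a [2+2] cycloaddition of a ketene with an alkene to a cyclobutanone.

Notes on the partners. The ketene is `CO[CH:3]=[C:7]=O`. C3 is double-bonded to C7, and C7 is double-bonded to its oxygen, so C7 has no hydrogen and no carbon group of its own. The methoxy group stands right next to it, on C3. The alkene is `CO[C:5](OC)=[CH2:9]`. Its double bond joins C5 to C9. C5 has two methoxy groups and no hydrogen; C9 is a methylene end with two hydrogens and no other group. Neither partner has a ring and neither has a formal charge.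

Now the pairing, which the labels give directly. C3, the ketene carbon with the methoxy group, bonds to C5, the alkene carbon with two methoxy groups. C7, the carbonyl carbon, bonds to C9, the methylene end. So C3-C5 forms and C7-C9 forms: two new carbon-carbon bonds. C3-C7 drops to a single bond, and C9-C5 drops to a single bond. Nothing breaks as drawn.

The product `CO[C@H:3]1[C:7](=O)[CH2:9][C:5]1(OC)OC` has a new four-membered ring, all carbon. In it C3 bears its hydrogen and methoxy group and is now a stereocentre, drawn as one enantiomer. C7 is the ring ketone carbon, C9 a ring methylene, and C5 bears both methoxy groups.

On geometries from B3LYP-D3(BJ)/def2-SVP throughout: electronic energies in the gas phase, with barriers from the complex of the two partners. Counted from the separated molecules this step's barrier at M06-2X/def2-TZVP is 1.6 kcal/mol: the two first bind to a complex 5.6 kcal/mol below them, and it is from that complex that the climb to the saddle point starts; so the barriers here count from it. 7.2 kcal/mol at M06-2X/def2-TZVP, 7.2 kcal/mol at ωB97M-V/def2-TZVP: this step's barrier moves by 0.0 kcal/mol between the two. The class's own record, 94 steps computed alike: a median move of 0.0 kcal/mol, eight of ten from -0.6 kcal/mol to +0.6 kcal/mol: this step lies inside that span. A small median move, 0.0 kcal/mol: what counts on a next step of this class computed alike is the allowance, 0.6 kcal/mol around the barrier at M06-2X/def2-TZVP with the median added: it held in eight of ten or more of these steps. For this step too the sum came within the allowance: 7.2 kcal/mol, 0.0 kcal/mol from its barrier at ωB97M-V/def2-TZVP; with nothing added the two barriers lie 0.0 kcal/mol apart; this step is one of the 94 steps counted.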